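Start with what is drawn: `C[C:6](=[O:2])[C@H:8](c1ccco1)[SiH:7](C)C>>C/[C:6]([O:2][SiH:7](C)C)=[CH:8]/c1ccco1`. The silyl group sits on C8, next to the carbonyl carbon C6. Si7 bears two methyl groups and one hydrogen. C8 also carries a furan ring and one hydrogen, and C6 carries a methyl group and the carbonyl oxygen O2.

As drawn, from left to right, this step is a 1,3-shift of a silyl group from carbon to oxygen.

Which bonds have to change? As drawn, Si7-O2 forms and Si7-C8 breaks, while C6-O2 drops to a single bond and C8-C6 rises to a double bond.

The forecaster reasoned that O2 could reach Si7 through a cyclic arrangement of O2, C6, C8 and Si7. The forecaster argued that silicon would readily expand its coordination. It expected Si7-O2 to form earlier than Si7-C8 would break, through a pentacoordinate silicon. It expected both bond changes to run in one concerted event through one transition state, with no intermediate. It reasoned that the furan ring on C8 would delocalize carbanion-like charge there and would lower the barrier. It expected the cyclic arrangement and its reorganization to work against that easing. It pictured silicon between its two partners at the transition state, and it concluded that this state would be central.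

None of that is to be taken on trust. For what follows, the level is B3LYP-D3(BJ)/def2-SVP in the gas phase and the energies are given in electronic energy, unless something else is named; a barrier is counted from the minimum at the reactant end of the path. For the bonds, the charges are IAO charges and the bond orders are of Wiberg's kind, in the IAO basis.

How far does O2 stand from Si7 near the start of the stretch, and what does Si7-C8 measure there?
2% into the stretch of the path in which the bonds change, the electronic energy at B3LYP-D3(BJ)/def2-SVP in the gas phase stands at 14.4 kcal/mol above the minimum at the reactant end of the path; Si7-O2 is 2.50 Å long (bond order 0.07), Si7-C8 is 1.98 Å long (0.74).

Where does the transition state lie?
The transition state lies at 45% of the stretch of the path in which the bonds change. The blind forecast that the transition state would be central holds: judged by how far the bond changes have come at the transition state, 50% on average (under 40% early, over 60% late), the transition state is central; the per cent of the stretch says where it lies on the way, which is another measure.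

At what point does each bond at Si7 reach the middle of its change?
Si7-O2 reaches half of its change at 50% of the stretch of the path in which the bonds change, and Si7-C8 reaches half of its change at 43% of that stretch. As to the sequence at silicon, the blind forecast that Si7-O2 would change before Si7-C8 along the path has the numbers leaning against it: they put Si7-C8 ahead, though not by enough on every measure for a firm call. The forecast that the path would run in one stage holds: along the path the bonds change in one stage.

How high is the pass that Si7 has to cross between C8 and O2?
One answer is a barrier in electronic energy above the minimum at the reactant end of the path at ωB97M-V/def2-TZVP//B3LYP-D3(BJ)/def2-SVP in the gas phase that comes to 29.8 kcal/mol. The path's own answer is a barrier in electronic energy above the minimum at the reactant end of the path at B3LYP-D3(BJ)/def2-SVP in the gas phase that comes to 32.9 kcal/mol. The blind forecast of 28.0 kcal/mol for the barrier in electronic energy above the minimum at the reactant end of the path at B3LYP-D3(BJ)/def2-SVP in the gas phase lies 4.9 kcal/mol under the calculated value.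

How much of Si7-C8 is left at the close of the stretch, and how long is Si7-O2 there?
99% into the stretch of the path in which the bonds change, the electronic energy at B3LYP-D3(BJ)/def2-SVP in the gas phase stands at 5.1 kcal/mol above the minimum at the reactant end of the path; Si7-O2 is 1.74 Å long (bond order 0.69), Si7-C8 is 2.88 Å long (0.01). The point at 99% of that stretch is not the path's end: its energy stands 17.6 kcal/mol above the minimum at the product end of the path. The step comes with a reaction energy in electronic energy between the minima at the two ends of the path at B3LYP-D3(BJ)/def2-SVP in the gas phase that comes to -12.5 kcal/mol.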